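In `Cc1ccc([C:3]#[N+:7][CH-:5][C:4](C)=[CH2:9])cc1>>Cc1ccc([C:3]2=[N:7][CH:5]=[C:4](C)[CH2:9]2)cc1` one bond has to be made, and no bond has to be broken outright. The reactant is a single open chain, uncharged overall, with a formal positive charge on N7 and a formal negative charge on C5. C3 bears a para-tolyl ring and is triple-bonded to N7. N7 is joined to C5, which carries one hydrogen. C5 is joined to C4, and C4 bears a methyl group and a double bond to the terminal methylene carbon C9. The two ends of this chain, C3 and C9, meet, and the new bond C3-C9 forms. In the same step C4-C9 drops to a single bond, C5-C4 rises to a double bond, and C3-N7, triple in the reactant, is drawn double. The formal charges on N7 and C5 are gone. The product is an uncharged ring of five atoms, four of carbon and one of nitrogen, with two double bonds in it. C9 is now a ring methylene group, joined to C3 and C4.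

We have computed 53 reactions of this reaction's class ourselves and counted them into a card (the numbers of one class's reactions, counted together); as drawn, each of them is a 1,5-electrocyclisation of a C-vinyl nitrile ylide; without exception they start from a nitrile ylide with a prop-1-en-2-yl group on the carbanion carbon and a carbon group on the nitrile carbon, a C-vinyl nitrile ylide with methyl on the nitrile carbon and a group on the inner carbon of the vinyl group or a C-vinyl nitrile ylide with a para-substituted phenyl ring on the nitrile carbon. Energies are electronic energies at ωB97M-V/def2-TZVP//B3LYP-D3(BJ)/def2-SVP in the gas phase; a barrier counts from the minimum at the reactant end of the path. The barriers on the card centre on a median of 9.9 kcal/mol and, for eight of ten, stay between 9.1 kcal/mol and 10.8 kcal/mol. The card checks itself: one member is left out and estimated by the median of the rest, and so each in turn; the mean miss is 0.6 kcal/mol, and for 100% of the members the estimate comes within two kcal/mol. This reaction's own estimate, made without it, is 9.9 kcal/mol. The calculation on this reaction itself puts the barrier at 9.5 kcal/mol. This reaction's barrier falls inside the span of eight of ten of the card's barriers. The estimate stands 0.4 kcal/mol too high, which is smaller than the 0.6 kcal/mol that the card errs by on the mean. At the saddle point, C3-C9 spans 2.43 Å to 2.46 Å over the card's middle eight tenths, is estimated at 2.45 Å and calculated at 2.45 Å.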